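`COC(=O)C[N+:3]([B-:1](Cl)(Cl)[CH2:4][CH:5]=[CH2:7])=[CH2:2]`

Six atoms make up the ring to look at, B1, N3, C2, C7, C5 and C4, and a sceptic begins by checking them against the drawing: `COC(=O)C[N+:3]([B-:1](Cl)(Cl)[CH2:4][CH:5]=[CH2:7])=[CH2:2]>>COC(=O)C[N:3]([B:1](Cl)Cl)[CH2:2][CH2:7][CH:5]=[CH2:4]`. The step drawn here, read from left to right, is a transfer of the allyl group from boron to the imine carbon within the adduct of an allylborane with an imine, over a ring of six, giving an aminoborane.

What must change can be read from the two sides. C7-C2 forms and C4-B1 breaks. C5-C4 rises to a double bond, while C7-C5 and N3-C2 each drop to a single bond. The left side carries a formal plus on N3 and a formal minus on B1; the right side carries neither. B1 bears two chlorine atoms, N3 bears a methylene group with the ester group on it, and C2 and C7 are methylene ends with nothing but hydrogen on them.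

The drawing leaves several things open. How far apart are the reacting atoms at the saddle point? How far has each bond come there? Does charge shift on the two carbons that meet? Does anything stand between the two ends of the path?

Geometry comes first. At the saddle point the ring of six atoms is a boat. The optimised structure has 2.04 Å for C7-C2 and 1.89 Å for C4-B1 at the transition state. For scale, the new bond ends with C7-C2 measuring 1.54 Å at the product end of the path, and the old one starts with C4-B1 measuring 1.62 Å at the reactant end of the path.

Lengths of two different kinds of bond need a common measure. Here, by bond order is meant the Wiberg bond order in the IAO basis, by charge the IAO charge, at B3LYP-D3(BJ)/def2-SVP. In the calculation, C7-C2 has made 50% of its change in bond order at the transition state, and C4-B1 has made 36% of its change in bond order. Next, the two forming and breaking bonds have made 43% of their change in bond order on average, and the transition state is central.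

What of the other bonds in the ring? The saddle point has a bond order of 1.34 for C5-C4 at the transition state and a bond order of 1.43 for C7-C5. The two bonds at nitrogen show a bond order of 1.33 for N3-C2 and a bond order of 0.96 for B1-N3.

Now the charges, each read beside its starting value. C2 has -0.03 e on C2 at the reactant end of the path and -0.10 e on C2 at the transition state. C7 has -0.30 e on C7 at the reactant end of the path and -0.30 e on C7 at the transition state.

Is there an intermediate to reckon with? According to the calculation, the path runs in one stage.

How high, then, is the climb, and how much of the answer rests on the functional? One convention comes in here: unless the sentence names something else, read every energy as electronic energy at ωB97M-V/def2-TZVP on geometries from B3LYP-D3(BJ)/def2-SVP in the gas phase and every barrier as measured from the minimum at the reactant end of the path. With that in place, one set of structures, the saddle point and the minima on both sides as optimised at B3LYP-D3(BJ)/def2-SVP, gives a barrier in electronic energy above the minimum at the reactant end of the path in the gas phase of 12.6 kcal/mol at B3LYP-D3(BJ)/def2-SVP, 11.8 kcal/mol at B3LYP-D3(BJ)/6-31G(d), 15.6 kcal/mol at M06-2X/def2-TZVP, 15.7 kcal/mol at ωB97X-D/def2-TZVP and 16.5 kcal/mol at ωB97M-V/def2-TZVP.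

Does a surrounding medium matter? In the calculation, going from the gas phase to the SMD (solvation model based on density) continuum model of toluene at B3LYP-D3(BJ)/def2-SVP, in electronic energy, raises the barrier, counted from the reactant at its lowest located minimum, by 1.8 kcal/mol. The second medium is computed the same way: going from the gas phase to the SMD (solvation model based on density) continuum model of acetonitrile at B3LYP-D3(BJ)/def2-SVP, in electronic energy, raises the barrier, counted from the reactant at its lowest located minimum, by 3.7 kcal/mol.

Where does the step end? The two minima lie apart by a reaction energy of -23.6 kcal/mol in electronic energy between the minima at the two ends of the path at ωB97M-V/def2-TZVP//B3LYP-D3(BJ)/def2-SVP in the gas phase.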